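The forecaster thought of carbon dioxide leaving a bicyclic lactone at the sight of `COC(=O)[C:4]1=[CH:9][C@H:3]2[C@@H](C)C[C@@H:6]1[O:7][C:5]2=O>>COC(=O)[C:4]1=[CH:6]C[C@H](C)[CH:3]=[CH:9]1.O=[C:5]=[O:7]`. As drawn, from left to right, this step is a retro-Diels-Alder loss of carbon dioxide from the bicyclic adduct of a 2-pyrone and an alkene. The drawing can be read without any computation. A six-membered carbon ring carries the ester group on C4, which is doubly bonded to C9, and a methyl group on the carbon next to C3. A bridge of two atoms, the carbonyl carbon C5 and the oxygen O7, spans C3 and C6. C3-C5 and C6-O7 break, and C5 leaves with O7 as carbon dioxide. C3-C9 rises to a double bond and so does C4-C6, while C9-C4 drops to a single bond. O7-C5 gains double-bond character. What remains to be estimated is how high the barrier stands, how long the two breaking bonds are at the saddle point, and where along the path that point lies.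

The forecaster reasoned that the bicyclic framework and the stability of the expelled carbon dioxide would be the driving features. It reasoned that the organic product would be only a ring with two double bonds. The forecaster concluded that the barrier should receive no special help from that ring. A single figure for the barrier was expected from this reasoning.

The forecaster judged that C6-O7 would be the weaker of the two sigma bonds. It reasoned that the neighbouring alkene with its ester group would assist that cleavage. It supposed that electron density should flow toward C6 during formation of the double bond to C4 and, mistakenly, that the ester carbonyl should accept charge; such a cleavage leaves C6 electron-poor, and the ester, on the middle carbon of the allyl unit, cannot delocalise the charge. The forecaster argued, also mistakenly, that C3-C5 would have no such acceptor beside its alkyl carbon, when in fact C3 adjoins the same ester-bearing alkene at C9. The forecaster concluded that C6-O7 should be stretched further than C3-C5 at the saddle point. It guessed a definite length for each bond, with C6-O7 the longer of the two.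

The forecaster reasoned that the breaking bonds would be stretched past their equilibrium values while the forming double bonds would be only partly formed. It concluded that the transition state should be central.

Now the calculation. Unless the sentence names something else, read every energy as electronic energy at PBE0-D3(BJ)/def2-TZVP on geometries from B3LYP-D3(BJ)/def2-SVP in the gas phase and every barrier as measured from the minimum at the reactant end of the path. The climb to the saddle point comes out as a 35.0 kcal/mol barrier in electronic energy above the minimum at the reactant end of the path at PBE0-D3(BJ)/def2-TZVP//B3LYP-D3(BJ)/def2-SVP in the gas phase. The blind forecast of 32.0 kcal/mol for the barrier in electronic energy above the minimum at the reactant end of the path at PBE0-D3(BJ)/def2-TZVP//B3LYP-D3(BJ)/def2-SVP in the gas phase lies 3.0 kcal/mol under the calculated value. The overall balance of the step is a reaction energy that comes to -3.0 kcal/mol in electronic energy between the minima at the two ends of the path at PBE0-D3(BJ)/def2-TZVP//B3LYP-D3(BJ)/def2-SVP in the gas phase.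

The geometry comes next. At the carbon end of the bridge, the optimised structures show C3-C5 measuring 1.53 Å at the reactant end of the path and then C3-C5 measuring 1.82 Å at the transition state. The forecast of 2.10 Å for C3-C5 is 0.28 Å longer than the calculated value. On the oxygen side of the bridge, the path starts with C6-O7 measuring 1.45 Å at the reactant end of the path and arrives at C6-O7 measuring 2.15 Å at the transition state. The forecast of 2.25 Å for C6-O7 is 0.10 Å longer than the calculated value and counts as a hit.

What remains is the character of the saddle point. The bond orders are of Wiberg's kind, in the IAO basis and the charges are IAO charges, at B3LYP-D3(BJ)/def2-SVP. The path runs in one stage, and along the path C6-O7 changes before C3-C5. The bond order of C6-O7 at the transition state, 0.28, is smaller than that of C3-C5, 0.56. Within the ring, the saddle point has a bond order of 1.31 for C3-C9 at the transition state, a bond order of 1.38 for C4-C6 and a bond order of 1.37 for C9-C4. The departing unit shows a bond order of 1.52 for O7-C5. In the bridge, the calculation assigns -0.34 e on O7 at the reactant end of the path and then -0.43 e on O7 at the transition state. Its carbon has 0.51 e on C5 at the reactant end of the path and then 0.53 e on C5 at the transition state.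

The progress of the two breaking bonds can be stated directly. C3-C5 stands at 40% of its change in bond order, and C6-O7 stands at 69% of its change in bond order. At the transition state, C3-C5 is less advanced than C6-O7. The optimised saddle point has a synchronicity of 0.74 at the transition state. The two breaking bonds have made 55% of their change in bond order on average at the transition state. As for the position of the saddle point along the path, the blind forecast that the transition state would be central holds: this is a central transition state.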